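Start with what you can see on the drawing, because everything today comes from it. Here is one member of our series, as drawn: `CC[c:9]1o[cH:4][cH:2][cH:7]1.c1cc(C[CH:6]=[O:5])co1>>CC[C@@:9]12O[C@@H:4]([CH:2]=[CH:7]1)[C@H:6](Cc1ccoc1)[O:5]2`. The ring in `CC[c:9]1[cH:7][cH:2][cH:4]o1` is a furan with an ethyl group on C9, while C4, the other carbon next to the ring oxygen, carries a hydrogen. That same molecule appears in all four members. Its partner is an aldehyde, with C6 doubly bonded to O5. C6 itself carries a hydrogen and a methylene carbon.

What has to happen? C4 has to bond to C6, and C9 has to bond to O5. Two bonds form, and in every member the reacting atoms C4, C2, C7, C9, O5 and C6 make a ring of six atoms at the transition state. Read the product and you can see what else changes. C2-C7 rises to a double bond. C4-C2 and C7-C9 each drop to a single bond, and C6-O5 drops to a single bond as well. The furan oxygen stays bonded to both C9 and C4, so it ends up as a one-atom bridge across the new six-membered ring.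

Now, what differs from member to member? Only the group on the methylene next to C6. No reacting atom carries it directly, and it stands two bonds from C6. You can sort the four aldehydes into two pairs. One pair has fluorine in the chain. In `O=CCF`, the fluoro member, the methylene carries a single fluorine. In `O=CCC(F)F`, the difluoromethyl member, two fluorines sit on the next carbon out. The other pair has a furan ring on the methylene. In `O=CCc1ccoc1`, the 3-furyl member, the ring is attached through a carbon with no bond to its oxygen. In `O=CCc1ccco1`, the 2-furyl member, it is attached through a carbon bonded to that oxygen.

What would you guess from these drawings alone? The forecaster reasoned that the furan would supply electrons and the carbonyl would accept them. A better acceptor should then give a lower barrier. The forecaster thought that the effects of the varied group would be inductive. Two fluorines should pull density away from C6 through the methylene, and that should give the difluoromethyl member the smallest barrier. The forecaster mistakenly thought that one fluorine would do the same less strongly, which would put the fluoro member next; in fact that fluorine sits closer to C6 and pulls more strongly. The forecaster judged that the two furyl groups would be close to neutral, and it reasoned that both would stay above the fluorinated chains. The 2-furyl group should withdraw a little more than the 3-furyl group, and that would leave the 3-furyl member highest.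

Now to the energies. The level is ωB97M-V/def2-TZVP//B3LYP-D3(BJ)/def2-SVP in the gas phase, the energies are given in electronic energy and a barrier is counted from the separated molecules, unless something else is named. Where do the four barriers stand? The blind forecast that the barriers would rise in the order the difluoromethyl member, the fluoro member, the 2-furyl member and the 3-furyl member does not hold: in rising order of the barrier in electronic energy above the separated molecules at ωB97M-V/def2-TZVP//B3LYP-D3(BJ)/def2-SVP in the gas phase: the fluoro member, 17.8 kcal/mol; the difluoromethyl member, 19.4 kcal/mol, and the 2-furyl member, 19.7 kcal/mol, about the same; the 3-furyl member, 20.9 kcal/mol. Across the four, the calculation gives a range of 3.1 kcal/mol between the lowest and the highest value of the barrier in electronic energy above the separated molecules at ωB97M-V/def2-TZVP//B3LYP-D3(BJ)/def2-SVP in the gas phase in the series.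

Which other quantity changes from member to member along with the barrier? Take the reaction energy to begin with. In rising order of the reaction energy in electronic energy between the separate, relaxed molecules of the two sides at ωB97M-V/def2-TZVP//B3LYP-D3(BJ)/def2-SVP in the gas phase: the fluoro member, -4.6 kcal/mol, and the difluoromethyl member, -4.0 kcal/mol, and the 2-furyl member, -3.7 kcal/mol, about the same; the 3-furyl member, -2.5 kcal/mol.

Next we look inside the transition state, and one convention comes with that: the bond orders are of Wiberg's kind, in the IAO basis, at B3LYP-D3(BJ)/def2-SVP. Where on the path does the saddle point sit? The transition state is central in all four members. Which of the two forming bonds is further along? At the transition state of the 3-furyl member, C9-O5 is less advanced than C4-C6. How far has each one come there? C4-C6 has covered 64% of the way to its product bond order at the transition state of the 3-furyl member, and C9-O5 has covered 37% of the way to its product bond order. Now go through the others in turn, watching the same two bonds. C4-C6 has covered 63% of the way to its product bond order at the transition state of the difluoromethyl member, and C9-O5 has covered 36% of the way to its product bond order. Next, C4-C6 has covered 64% of the way to its product bond order at the transition state of the fluoro member, and C9-O5 has covered 37% of the way to its product bond order. For the remaining aldehyde, C4-C6 has covered 67% of the way to its product bond order at the transition state of the 2-furyl member, and C9-O5 has covered 37% of the way to its product bond order.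

How evenly do the two forming bonds change? The calculation assigns a synchronicity of 0.74 at the transition state of the 3-furyl member and a synchronicity of 0.73 at the transition state of the difluoromethyl member. Beside these stand a synchronicity of 0.73 at the transition state of the fluoro member and a synchronicity of 0.71 at the transition state of the 2-furyl member.

One more quantity to read: how long is the carbon-carbon contact at the saddle point? The optimised structures have a C4-C6 distance of 1.86 Å at the transition state of the 3-furyl member and a C4-C6 distance of 1.86 Å at the transition state of the difluoromethyl member. With them go a C4-C6 distance of 1.85 Å at the transition state of the fluoro member and a C4-C6 distance of 1.82 Å at the transition state of the 2-furyl member.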